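In `COC[C:9]#[N+:1][N-:10]/[CH:7]=[C:6](/C)[CH3:8]>>COC/[CH:9]=[N:1]/[N:10]=[CH:7]\[C:6](C)=[CH2:8]` the H8-C9 bond has to form and the H8-C8 bond has to break. C8 is a methyl carbon on C6, and C9 is the nitrile carbon that carries the methoxymethyl group. The rest of the skeleton changes in the same step: C8-C6 rises to a double bond, C7-N10 rises to a double bond, C6-C7 drops to a single bond, and N1-C9 drops to a double bond. The formal charges on N1 and N10 of the left-hand structure are absent from the right-hand one. The step drawn here, read from left to right, is a [1,6] shift of hydrogen from a methyl group, cis to the dipole on the far carbon of the vinyl group, to the nitrile carbon of an N-vinyl nitrile imine, giving an azine. This shift is one of two rival steps of this nitrile imine, and this calculation does not show it to beat the other, ring closure to a 4H-pyrazole.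

How high does the saddle point of this shift lie? And which number is meant by the barrier: does it stay the same from one kind of energy to the next, from one level to another, from one medium to another? For a start, energies are given in electronic energy at ωB97M-V/def2-TZVP//B3LYP-D3(BJ)/def2-SVP in the gas phase and a barrier is counted from the reactant at its lowest located minimum, unless something else is named. The step has to cross a 28.3 kcal/mol barrier at ωB97M-V/def2-TZVP//B3LYP-D3(BJ)/def2-SVP in the gas phase, in electronic energy, above the reactant at its lowest located minimum.

The bare electronic energy is the first of several kinds of energy. With zero-point energy included, the step has a 25.5 kcal/mol barrier at ωB97M-V/def2-TZVP//B3LYP-D3(BJ)/def2-SVP in the gas phase, in electronic energy with zero-point energy, above the reactant at its lowest located minimum. The enthalpy of activation is the difference in enthalpy between the saddle point and the reactant, zero-point and thermal terms included. In enthalpy, the step has a 24.7 kcal/mol barrier at ωB97M-V/def2-TZVP//B3LYP-D3(BJ)/def2-SVP in the gas phase, in enthalpy, above the reactant at its lowest located minimum. Free energy is the next kind, and here the step has a 26.8 kcal/mol barrier at ωB97M-V/def2-TZVP//B3LYP-D3(BJ)/def2-SVP in the gas phase, in free energy (harmonic, 1 atm), above the reactant at its lowest located minimum. The treatment of the low modes is a further setting, and it gives a 26.4 kcal/mol barrier at ωB97M-V/def2-TZVP//B3LYP-D3(BJ)/def2-SVP in the gas phase, in free energy (low modes after Grimme, 1 atm), above the reactant at its lowest located minimum. The standard state comes at the end of this series: the harmonic treatment gives a 26.8 kcal/mol barrier at ωB97M-V/def2-TZVP//B3LYP-D3(BJ)/def2-SVP in the gas phase, in free energy (harmonic, 1 M), above the reactant at its lowest located minimum, and the treatment of the low modes gives a 26.4 kcal/mol barrier at ωB97M-V/def2-TZVP//B3LYP-D3(BJ)/def2-SVP in the gas phase, in free energy (low modes after Grimme, 1 M), above the reactant at its lowest located minimum.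

What happens to the barrier when the geometries stay in place? On the geometries optimised at B3LYP-D3(BJ)/def2-SVP, the saddle point's and those of the minima on both sides, the barrier in electronic energy above the reactant at its lowest located minimum in the gas phase comes to 26.5 kcal/mol at B3LYP-D3(BJ)/def2-SVP, 28.3 kcal/mol at M06-2X/6-31G(d), 28.2 kcal/mol at ωB97X-D/def2-TZVP and 28.3 kcal/mol at ωB97M-V/def2-TZVP. Each shift is counted against the level of the geometries. In electronic energy in the gas phase, the change from B3LYP-D3(BJ)/def2-SVP to M06-2X/6-31G(d)//B3LYP-D3(BJ)/def2-SVP raises the barrier, counted from the reactant at its lowest located minimum, by 1.8 kcal/mol, and In electronic energy in the gas phase, the change from B3LYP-D3(BJ)/def2-SVP to ωB97X-D/def2-TZVP//B3LYP-D3(BJ)/def2-SVP raises the barrier, counted from the reactant at its lowest located minimum, by 1.7 kcal/mol.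

Four continuum models complete the comparison of media. To begin with, going from the gas phase to a conductor-like polarizable continuum model of acetonitrile at B3LYP-D3(BJ)/def2-SVP, in electronic energy, moves the barrier, counted from the reactant at its lowest located minimum, by 0.6 kcal/mol: the two values count as about the same. With the other model of the same solvent, going from the gas phase to the SMD (solvation model based on density) continuum model of acetonitrile at B3LYP-D3(BJ)/def2-SVP, in electronic energy, moves the barrier, counted from the reactant at its lowest located minimum, by 0.2 kcal/mol: the two values count as about the same. Turning to the second solvent, going from the gas phase to a conductor-like polarizable continuum model of toluene at B3LYP-D3(BJ)/def2-SVP, in electronic energy, moves the barrier, counted from the reactant at its lowest located minimum, by 0.3 kcal/mol: the two values count as about the same. With its other model, going from the gas phase to the SMD (solvation model based on density) continuum model of toluene at B3LYP-D3(BJ)/def2-SVP, in electronic energy, moves the barrier, counted from the reactant at its lowest located minimum, by 0.3 kcal/mol: the two values count as about the same.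

The path ends at the azine `C=C(C)/C=N\N=C\COC`. The shift has a reaction energy of -20.8 kcal/mol at B3LYP-D3(BJ)/def2-SVP in the gas phase, in electronic energy, between the minima at the two ends of the path. The step has a reaction energy of -26.4 kcal/mol at ωB97M-V/def2-TZVP//B3LYP-D3(BJ)/def2-SVP in the gas phase, in electronic energy, between the minima at the two ends of the path.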